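Begin at the dimethylamino end of `c1cccc2c1N/C(C2=O)=C1\C(=O)Nc2c1c[c:4]([C:5](=[O:1])[N:3]([CH3:6])[CH2:2]CN(C)C)cc2`, molecule A, to answer your question about what moves here. A methylene chain ending in C2 reaches N3, which also carries the methyl group C6 and the carbonyl carbon C5. C5 bears O1 and joins C4, a carbon of a benzene ring fused into the indigo-like ring system.

The geometries and energies were taken from OrbMol v2, a neural network potential.

Now walk `[C:9](=[O:10])([N:7]([CH3:12])[CH2:11][C:8](=O)O)c1c(ccc2c(C(F)(F)F)c(OC)ccc12)OCc1ccccc1`, molecule B, from its carboxylic acid end: C8 joins the methylene C11, and C11 reaches N7, which also carries the methyl group C12 and the carbonyl carbon C9. C9 bears O10 and sits on a naphthalene ring, beside a benzyloxy group.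

In each the step is a turn around the bond from carbon to nitrogen of a tertiary amide.

Both nitrogens hold a methyl and a methylene, and both carbonyl carbons hold an aromatic ring. The differences lie around that core: the chain in A leads to an amine and the chain in B to an acid, while C4 has ring hydrogens on its neighbours and the ring carbon holding C9 has a benzyloxy neighbour and a ring fusion.

The side of O1 of molecule A is held by C2 in the first minimum and by C6 in the second minimum. At the transition state C5-N3 of molecule A comes to 1.43 Å; it is 1.36 Å in the first minimum and 1.37 Å in the second minimum. The group joined through C5-C4 of molecule A turns as well.

The scale is gas-phase electronic energy, from the starting minimum.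

The turn here crosses a 14.5 kcal/mol barrier for molecule A.

One starting conformer of each molecule was followed.

End minus start of molecule A comes to 0.9 kcal/mol, and the two count as level.

A single saddle point was located for each molecule, and others may exist.

C12 and C11 of molecule B trade places: C12 is on the side of O10 in the first minimum, C11 in the second minimum. C9-N7 of molecule B goes from 1.37 Å in the first minimum to 1.44 Å at the saddle and to 1.36 Å in the second minimum. A turn about C11-C8 of molecule B comes with the motion.

The path then climbs a 21.9 kcal/mol barrier for molecule B. Counted from the start, the final form of molecule B is 1.7 kcal/mol higher.

OrbMol v2 approximates ωB97M-V/def2-TZVPD.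

Now set the pair side by side.

Molecule A passes over a barrier 7.4 kcal/mol lower than that of molecule B.

Look back at the drawings: the chains on N3 and N7 end in different groups, and the rings around C4 and C9 carry different neighbours.

These are different molecules, so a gap in barrier need not come from the axis alone.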